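Let us put both partners on the board and read them as drawn. The nucleophile is `O[O-:4]`: two oxygens joined to each other, one bearing a hydrogen, the other, O4, bearing the formal negative charge. The electrophile is `C1CC1[CH2:7][Br:2]`: a methylene carbon, C7, that holds Br2 on one side and a three-membered carbon ring on the other, plus its two hydrogens. The products are `O[O:4][CH2:7]C1CC1` and `[Br-:2]`, so the formal charge that sits on O4 at the start ends up on Br2.

Only two bonds are involved. O4-C7 forms. C7-Br2 breaks. The ring is drawn the same on both sides of the arrow, and so is the oxygen-oxygen link, so we leave them alone.

What do we want to know? Where along the path does the transition state lie? How high is it? Do the two bonds change in one go, or is there a stop on the way? And at the top, which of the two has come further?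

We need conventions for what we write down next. For bonding, the charges are IAO charges and the bond orders are of Wiberg's kind, in the IAO basis. For the energies, energies are given in electronic energy at B3LYP-D3(BJ)/ma-def2-SVP (with p functions on hydrogen) in a conductor-like polarizable continuum model of acetonitrile, unless something else is named, and a barrier is counted from the complex of the two partners; the geometries were optimised in that medium too.

We start with the shape of the path, where the path runs in one stage. That leaves a single summit to locate, and the transition state comes at 31% of the stretch of the path in which the bonds change. Now we look at C7 at that summit, with oxygen on one side and bromine on the other, and ask how each contact stands: at 31% of the stretch of the path in which the bonds change the electronic energy at B3LYP-D3(BJ)/ma-def2-SVP (with p functions on hydrogen) in a conductor-like polarizable continuum model of acetonitrile is 5.8 kcal/mol above the complex of the two partners, with O4-C7 at 2.43 Å (bond order 0.19), C7-Br2 at 2.33 Å (0.59).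

Which of the two bond changes has come further there? In the calculation, C7-Br2 is further along than O4-C7 at the transition state. As for the character of the summit as a whole, judged by how far the bond changes have come, the transition state is early.

Now the height. The path's own summit corresponds to a 5.8 kcal/mol barrier in electronic energy above the complex of the two partners at B3LYP-D3(BJ)/ma-def2-SVP (with p functions on hydrogen) in a conductor-like polarizable continuum model of acetonitrile. A second functional on the same geometries returns a 7.4 kcal/mol barrier in electronic energy above the complex of the two partners at ωB97M-V/def2-TZVP//B3LYP-D3(BJ)/ma-def2-SVP (with p functions on hydrogen) in a conductor-like polarizable continuum model of acetonitrile.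

Past the summit, we can ask of each bond where its change reaches the midpoint. For the oxygen side, O4-C7 is half changed at 56% of the stretch of the path in which the bonds change. For the bromine side, C7-Br2 is half changed at 40% of that stretch.

What remains is the product end. There we look once again at C7 and its two neighbours, and at where the energy stands relative to our starting complex: at 98% of the stretch of the path in which the bonds change the electronic energy at B3LYP-D3(BJ)/ma-def2-SVP (with p functions on hydrogen) in a conductor-like polarizable continuum model of acetonitrile is 29.0 kcal/mol below the complex of the two partners, with O4-C7 at 1.53 Å (bond order 0.86), C7-Br2 at 2.97 Å (0.03).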